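`[Ni:1]([Cl:5])(<-[C:6]1N(C(C)=C(C)N1C)C)[CH2:4][CH2:3]c1cc(c(Oc2ccc(cc2)OC(=O)N2CCCC2)nc1)Cl`

Start with the bonds around Ni1, H3 and C3 in this step: `[Ni:1]([Cl:5])(<-[C:6]1N(C(C)=C(C)N1C)C)[CH2:4][CH2:3]c1cc(c(Oc2ccc(cc2)OC(=O)N2CCCC2)nc1)Cl>>[NiH:1]<-1(<-[CH:3](c2cc(Cl)c(nc2)Oc2ccc(cc2)OC(=O)N2CCCC2)=[CH2:4]1)([Cl:5])<-[C:6]1N(C)C(=C(N1C)C)C`. By the drawing, Ni1-H3 forms, and C3-H3 breaks; C3 joins Ni1 as part of the bound alkene. What happens here is the loss of a beta hydrogen from a nickel alkyl to the metal. The alkyl chain on Ni1 runs through C4 to C3, and C3 carries a chloropyridine ring. An oxygen ties that ring to a benzene ring, which bears a pyrrolidine carbamate. The neural network potential OrbMol v2 provided both geometries and energies. Those far rings stay untouched across the drawing, as do the methyl groups on the carbene ring. The ligands of Ni1 at the start include a tetramethyl imidazolylidene carbene and chloride.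

How do we read the links to nickel in the end form? An arrow shows a ligand atom that lends electrons to the metal, and neighbouring carbons with arrows are held side-on as one unit. Does anything tie H3 to the metal before the step starts? At the start H3 and C3 are held by Ni1 in an agostic contact that is not drawn. Which groups stand across the metal from each other? At the start C4 stands across Ni1 from C6, at the end the former H3 from Cl5, and no rearranged form was calculated. Which spin state did we take? All three points were computed with paired spins, as a singlet.

Now the shape at the three points. How far does H3 travel toward Ni1 along the way? In the first minimum Ni1-H3 is 1.61 Å, at the saddle point 1.45 Å, in the second minimum 1.45 Å. How do the atoms of the contact sit at the start? In the first minimum C3-H3 comes to 1.23 Å. The saddle-point length of C3-H3 is left out, as the method fixes it less well. Ni1-C3 is 2.11 Å in the first minimum. What happens to the bond from the metal to C4? In the first minimum Ni1-C4 is 1.89 Å, at the saddle point 2.00 Å. How does the C4-C3 link read along the path? In the first minimum C4-C3 is 1.48 Å, at the transition state 1.40 Å, in the second minimum 1.36 Å. And the two ligands that stay on Ni1? Ni1-C6 passes from 1.96 Å in the first minimum to 1.92 Å in the transition state and to 1.87 Å in the second minimum, and Ni1-Cl5 passes from 2.17 Å in the first minimum to 2.23 Å at the saddle point and to 2.26 Å in the second minimum.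

What does the step cost, then? OrbMol v2 was fitted to ωB97M-V/def2-TZVPD, and a small network trained at this level on like steps corrected its electronic energies. Our reference is the nickel alkyl we started from. Values are gas-phase electronic energy, measured from the starting form, unless said otherwise. The step has to clear a 2.0 kcal/mol barrier in electronic energy. A single initial conformer underlies the barrier. The companion figure is 1.5 kcal/mol as the free energy of activation at 298 K and one atmosphere (Grimme's treatment of low modes). The correction enters the electronic energy only, and the thermal terms are the potential's own. Where does the step land? The step ends 1.2 kcal/mol below its start in electronic energy, and in free energy at 298 K, end minus start is -1.2 kcal/mol. How far can we lean on these figures? One barrier of the step, forward or back, lies near the error of the method. One last point for your notes: zero-point energy is not part of the electronic energies, while a hydrogen moves in this step.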